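`C[c:6]1[c:2](N)o[cH:9][c:4]1N`

The bonds to be made and broken among C2, C4, C6 and C9 are those of the reaction `C[c:6]1[c:2](N)o[cH:9][c:4]1N>>C[C:6]1=[C:4](N)[C@H:9]2O[C@:2]21N`. A class here gathers steps in which the same bonds change; in this step a carbon-carbon bond forms, an aromatic carbon-carbon bond becomes a double bond, two aromatic carbon-carbon bonds become single bonds and two aromatic carbon-oxygen bonds become single bonds; its fellow members are steps that start from one molecule, from a public data set, recomputed here. Membership goes by the changing bonds and by which of them share an atom, not by what else the molecule bears; the largest member has 10 non-hydrogen atoms.

The reactant is a furan with three substituents on its five-membered ring. Round the ring from the oxygen lie C2 with an amino group, C6 with a methyl group, C4 with a second amino group and C9 with a hydrogen, and C9 closes back to the oxygen. The two carbons next to the oxygen, C2 and C9, share no bond in the reactant. In the step C2-C9 forms and joins them. C2-C6 drops to a single bond, as does C4-C9, and C4-C6 rises to a double bond. The product has two rings that share the new C2-C9 bond: a three-membered ring of C2, C9 and the oxygen, and a four-membered carbon ring of C2, C6, C4 and C9. C2 now bears the amino group, the oxygen, C6 and C9, and C9 bears the hydrogen, the oxygen, C4 and C2. The double bond of the product joins C4, with its amino group, to C6, with its methyl group. C2 and C9 are drawn as stereocentres.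

In this class one molecule passes through the saddle point; its barriers here are measured from the minimum at the reactant end of the path, at B3LYP-D3(BJ)/def2-SVP, on that level's own geometries and harmonic frequencies, the gas ideal at 1 atm, 298.15 K. To reach a free energy of activation the electronic barrier is corrected for zero-point energy, for thermal enthalpy and, through minus the temperature times its change, for entropy. This step's barrier is 77.7 kcal/mol in electronic energy and 75.7 kcal/mol in free energy: a correction of -2.0 kcal/mol. 57 steps of the class are counted: their median correction is -2.7 kcal/mol, and four of five run from -3.5 kcal/mol to -1.8 kcal/mol; this step's correction lies inside that range. On a further step of the class take 2.7 kcal/mol off the electronic barrier and keep a margin of 0.9 kcal/mol: that held in at least four of five counted steps. On this step the rule predicts 75.0 kcal/mol, the calculation finds 75.7 kcal/mol, 0.7 kcal/mol away, inside the margin.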